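Which bonds have to be made and broken, and between which labelled atoms, in `C=[C:8]([CH3:2])[C:4](C)(C)[N:6]=O>>C=[C:8]=[C:4](C)C.O=[N:6][CH3:2]`? In this step, as in every member of its class, a carbon-nitrogen bond forms, a carbon-carbon bond breaks, a carbon-nitrogen bond breaks and a carbon-carbon single bond becomes a double bond; the members are steps that start from one molecule, all from two public data sets and recomputed here. The class takes in which changing bonds share an atom and leaves out all else in a structure; in size the members go up to 10 non-hydrogen atoms. Now put your labels on those changes. C2-N6 is the new bond, C2-C8 and C4-N6 are the two bonds that break, and C4-C8 rises to a double bond. What sits at these atoms in the reactant, `C=[C:8]([CH3:2])[C:4](C)(C)[N:6]=O`? N6 is the nitrogen of a nitroso group, with a doubly bonded oxygen, and it hangs on C4. C4 bears two methyl groups as well as N6 and C8. C8 bears C2, which is a methyl carbon, and a methylene end through a double bond. What do the reacting atoms look like at the saddle point? There C2, C8, C4 and N6 form a ring of four atoms. And what do you get at the end? One molecule has become two. In `C=[C:8]=[C:4](C)C`, C8 stands between two double bonds and bears no other group. In `[CH3:2][N:6]=O`, N6 bears the methyl carbon C2 and its oxygen. Electronic energies in the gas phase, barriers from the minimum at the reactant end of the path; both levels on geometries from B3LYP-D3(BJ)/def2-SVP. +0.7 kcal/mol: by so much this step's barrier moves from B3LYP/def2-SVP, 74.5 kcal/mol, to B3LYP-D3(BJ)/def2-SVP, 75.2 kcal/mol. That move has a median of -0.5 kcal/mol in its class (419 steps computed alike) and runs from -1.5 kcal/mol to +0.1 kcal/mol in eight of ten: this step lies over the upper end of that span. In the median the class hardly moves, by -0.5 kcal/mol: what matters is the allowance; the barrier at B3LYP-D3(BJ)/def2-SVP of a next step computed alike is estimated by its barrier at B3LYP/def2-SVP with the class's median added, give or take 1.0 kcal/mol: of the steps counted, eight of ten or more bear that out. This step's own barriers, 74.5 kcal/mol at B3LYP/def2-SVP and 75.2 kcal/mol at B3LYP-D3(BJ)/def2-SVP, differ by 0.7 kcal/mol; once the median is added the distance is 1.2 kcal/mol (the sum: 74.0 kcal/mol): outside the allowance; on this step the median added makes the miss larger, not smaller. The 419 steps counted include this step.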